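Which bonds have to be made and broken in `COCC[C@@:3]1(F)[N:8]=[N:1]1>>COCC[C:3]F.[N:8]#[N:1]`?

The step drawn here, read from left to right, is a loss of dinitrogen from a diazirine to a carbene.

What is the molecule on the left? The reactant `COCC[C@@:3]1(F)[N:8]=[N:1]1` holds a three-membered ring of one carbon and two nitrogens, and a double bond joins the two nitrogens.

Which bonds are gone on the product side? C3-N8 and C3-N1 break, and the carbon parts from both nitrogens in the same step.

Which bonds are new? Between atoms that were unbonded on the left, none forms. The one change in the bonding between the nitrogens is that N8-N1, drawn double in the ring, is drawn triple on the right.

What sits at the reacting atoms? C3 carries a fluorine and a methoxyethyl chain, while N8 and N1 carry no substituent.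

What are the two molecules on the right? One is dinitrogen, `[N:8]#[N:1]`, made up of N8 and N1 alone. The other is the carbene `COCC[C:3]F`, in which C3 is drawn uncharged with two bonds.

Throughout this class one molecule becomes two; the level is B3LYP-D3(BJ)/def2-SVP in the gas phase, for geometries and harmonic frequencies too; both reaction energies are differences between the separate, relaxed molecules of the two sides, product side less reactant side; each species counts as an ideal gas at 1 atm, 298.15 K. This step's reaction energy is 14.7 kcal/mol in electronic energy and 0.3 kcal/mol in free energy: a correction of -14.4 kcal/mol. By itself the entropy term is -11.5 kcal/mol: each of the two products has translation and rotation of its own, where the one reactant had a single share; beside the entropy term stands -2.9 kcal/mol of zero-point energy and thermal enthalpy. Over all 8,144 computed steps in which one molecule becomes two, whatever their class, none larger than 24 non-hydrogen atoms, the corrections centre on a median of -15.1 kcal/mol, with four in five between -17.1 kcal/mol and -13.3 kcal/mol; without a class to go by, the estimate is the electronic reaction energy less 15.1 kcal/mol, give or take 2.0 kcal/mol. That margin comes from the steps counted, most of which lose a small molecule, and does not hold for every class: many steps that split a molecule take off about 18 kcal/mol. In this class by itself 107 steps are counted: a median correction of -14.3 kcal/mol, with four in five from -14.8 kcal/mol to -12.9 kcal/mol; the step told here stands inside that range. The reaction energy in free energy of a further step of this class is estimated by its electronic reaction energy less 14.3 kcal/mol, the margin being 1.4 kcal/mol (how far that range reaches from its median); both margins are on the correction between the two kinds of energy, neither on the level's own error. On this step, by the count of molecules alone, 14.7 kcal/mol less 15.1 kcal/mol gives -0.4 kcal/mol, 0.7 kcal/mol from the computed 0.3 kcal/mol: inside the count's margin of 2.0 kcal/mol. The class's rule, worked likewise: 14.7 kcal/mol less 14.3 kcal/mol gives 0.4 kcal/mol, 0.1 kcal/mol from the computed 0.3 kcal/mol, inside the class's margin of 1.4 kcal/mol; on this step the class's rule is the closer of the two. B3LYP-D3(BJ)/def2-SVP puts this step's electronic reaction energy too high: on the same geometries ωB97M-V/def2-TZVP gives +8.3 kcal/mol. In free energy that makes -6.1 kcal/mol, which is downhill, not uphill.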